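`CC(=O)[N-:1][N+:8](C)=[CH2:6].CO[CH:5]=[CH2:2]`

An acetyl group sits on N1 and a methyl group on N8 of the dipole, and a methoxy group sits on C5 of the alkene, as the reaction is drawn: `CC(=O)[N-:1][N+:8](C)=[CH2:6].CO[CH:5]=[CH2:2]>>CO[C@H:5]1[N:1](C(C)=O)[N:8](C)[CH2:6][CH2:2]1`. As drawn, from left to right, this step is a 1,3-dipolar cycloaddition of an azomethine imine to an alkene.

The dipole is a chain of three atoms: N1, N8 and C6. N1 carries the formal negative charge beside its acetyl group. N8 carries the formal positive charge, and besides its methyl group it has a double bond to C6, a methylene end with two hydrogens. In the alkene, C5 bears the methoxy group and one hydrogen, and its double bond runs to C2, a second methylene end. Two bonds form: C6-C2 joins the two methylene ends, and N1-C5 joins the acetyl-bearing nitrogen to the methoxy-bearing carbon. C6-N8 drops to a single bond, and C2-C5 drops to a single bond. The product is a neutral five-membered ring holding both nitrogens, and C5 in it is a stereocentre bearing the methoxy group, one hydrogen, N1 and C2.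

One level throughout, B3LYP-D3(BJ)/def2-SVP, gas phase, geometries and harmonic frequencies included; in this class two molecules meet at the saddle point; each barrier is taken from the separated molecules. Vibrations keep half a quantum each even at absolute zero: the zero-point energy; its change on the way to the saddle point goes into the barrier. A correction of +1.1 kcal/mol leads from this step's barrier of 5.2 kcal/mol in electronic energy to 6.3 kcal/mol with zero-point energy. +1.5 kcal/mol is the median correction over 101 of the class's steps, and +1.2 kcal/mol to +1.7 kcal/mol holds four in five of them; the step told here lies under that range. For a further step of the class: its electronic barrier plus 1.5 kcal/mol, margin 0.3 kcal/mol: enough in at least four of five counted steps. Applied here the rule yields 6.7 kcal/mol, the calculation 6.3 kcal/mol; that leaves 0.4 kcal/mol, which is outside the margin.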